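What barrier does this step have in each of two kinds of calculation on one set of geometries, and where does it stand among the steps of its class? The groups on the reacting atoms can be read off the reaction as drawn, `[H]/[N:2]=[NH+:1]\[CH-:8]C.N[CH:6]=O>>C[CH:8]([C:6](N)=O)[NH:1][NH2:2]`. In this step a carbon-carbon bond forms, a hydrogen-nitrogen bond forms, a carbon-hydrogen bond breaks and a nitrogen-nitrogen double bond becomes a single bond; the steps of its class, steps that start from two molecules, taken from a public data set and computed anew, all share this pattern of bonds between the same elements. The class takes in which changing bonds share an atom and leaves out all else in a structure; in size the members go up to 9 non-hydrogen atoms. In `[H]/[N:2]=[NH+:1]\[CH-:8]C`, C8 bears a methyl group, one hydrogen and the negative formal charge. N1, bonded to C8, bears one hydrogen and the positive formal charge, and N2, at the end of the chain, bears one hydrogen. In `N[CH:6]=O`, which is formamide, C6 bears an amino group, a doubly bonded oxygen and H6. Two bonds form and one breaks: C8-C6 forms between the carbon of the charged molecule and the carbon of formamide, C6-H6 breaks, and N2-H6 forms, which carries H6 from carbon to nitrogen. N1-N2 drops to a single bond. At the saddle point the reacting atoms C8, C6, H6, N2 and N1 form a ring of five atoms. In the product, `C[CH:8]([NH:1][NH2:2])[C:6](N)=O`, C8 bears C6 through the new bond, N2 bears two hydrogens, and both formal charges are gone. The geometries come from B3LYP-D3(BJ)/def2-SVP; the barriers, electronic energies in the gas phase, count from the separated molecules. From B3LYP/def2-SVP to B3LYP-D3(BJ)/def2-SVP this step's barrier goes from 29.6 kcal/mol to 24.0 kcal/mol: by -5.6 kcal/mol. Over 44 steps of the class, computed alike, that change has a median of -5.6 kcal/mol; its middle eight tenths run from -6.8 kcal/mol to -4.4 kcal/mol: this step lies inside that span. With the median of the class added, the barrier at B3LYP/def2-SVP met the one at B3LYP-D3(BJ)/def2-SVP within 1.2 kcal/mol in eight of ten or more of the counted steps; the same sum and allowance serve for a next step computed alike. With nothing added this step's barriers at B3LYP/def2-SVP and at B3LYP-D3(BJ)/def2-SVP lie 5.6 kcal/mol apart; once the median is added the distance is 0.0 kcal/mol (the sum: 24.0 kcal/mol): within the allowance. This step is itself among the 44 steps counted.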